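`C[c:7]1[n:8][n:4][cH:6][n:9][n:11]1.C1CC([CH:5]=[CH2:3])C1>>C[C@@:7]12[N:8]=[N:4][C@@H:6]([N:9]=[N:11]1)[CH2:3][C@H:5]2C1CCC1`

`C[c:7]1[n:8][n:4][cH:6][n:9][n:11]1.[CH2:5]=[CH2:3]>>C[C@@:7]12[N:8]=[N:4][C@@H:6]([N:9]=[N:11]1)[CH2:3][CH2:5]2`

Each of the two reactions drawn here, read from left to right, is a Diels-Alder reaction of an azine with an alkene or allene.

The single change between the two structures lies on C5: the cyclobutyl member carries a cyclobutyl group there, and the hydrogen member a hydrogen atom. The azine is the same in both, a six-membered ring of four nitrogen atoms and two carbon atoms, one carbon bearing a methyl group and the other a hydrogen atom. In the labels, C7 is the methyl-bearing carbon and C6 the other, with N8 and N4 on one side of the ring and N11 and N9 on the other. The alkene's double bond is C5-C3, and C3 is a methylene end in both members; in the hydrogen member C5 is a methylene end as well, and the alkene is ethene. In both reactions two bonds form, C7-C5 and C6-C3, and none breaks. C5-C3 drops to a single bond, as do C7-N8, C7-N11, N4-C6 and N9-C6, while N8-N4 and N11-N9 each rise to a double bond. The changed group thus sits on an atom that gains a bond, and it stays intact as drawn. Each product is a bicycle in which three bridges link C7 and C6: N8-N4, N11-N9 and C5-C3.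

At 1.0 kcal/mol or less a gap counts as too close to call; the geometries come from B3LYP-D3(BJ)/def2-SVP for both kinds of energy, the harmonic frequencies from the same level; both members' barriers are counted from the separated molecules; the level B3LYP-D3(BJ)/def2-SVP and the gas phase apply to every barrier here; for the free energies every molecule counts as an ideal gas at 1 atm and 298.15 K; at the saddle point the two molecules move as one: of two molecules' translation and rotation only one molecule's is left, and the free energy counts that loss where the electronic energy does not.

In electronic energy, the cyclobutyl member has a barrier of 8.6 kcal/mol and the hydrogen member one of 8.6 kcal/mol, alike to the tenth and so too close to call.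

In free energy the calculation gives 25.7 kcal/mol for the cyclobutyl member and 24.1 kcal/mol for the hydrogen member: the two lie 1.6 kcal/mol apart, and the hydrogen member has the lower barrier.

With the change of the kind of energy the cyclobutyl member's barrier moves by +17.1 kcal/mol and the hydrogen member's by +15.5 kcal/mol; the gap, the hydrogen member's barrier less the cyclobutyl member's, goes from 0.0 kcal/mol to -1.6 kcal/mol: a move of 1.6 kcal/mol.

Across 319 counted pairs of 277 reactions in this class, by size, the median move is 15.9 kcal/mol for a barrier and 0.6 kcal/mol for a gap, and eight gaps of ten move by 1.1 kcal/mol or less; where the gap is called in electronic energy, in 193 pairs, the order holds in free energy in 157, turns in none and is too close to call in 36; this pair is among those counted.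

When a further pair of the class is taken up, the gap in electronic energy stands for the gap in free energy, give or take 1.1 kcal/mol in eight cases of ten; against a gap's 0.6 kcal/mol, a barrier's own median move is 15.9 kcal/mol: twice as much or more; none of these numbers says how accurate the harmonic treatment is.

This pair's own move of the gap, 1.6 kcal/mol, lies beyond the 1.1 kcal/mol that covers eight cases of ten; and an order that cannot be called in electronic energy is called in free energy: the lower barrier is the hydrogen member's.

How often such an estimate holds was counted on some computed cases of the class; for further cases it may hold less often.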